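Exam question: which bonds change in the step `Clc1ccc([C@H:1]2[CH2:6][CH:9]=[N:8]2)cc1>>Clc1ccc(/[CH:1]=[N:8]\[CH:9]=[CH2:6])cc1`, and how high is its barrier?

Start with what sits on each atom of the reactant, `Clc1ccc([C@H:1]2[CH2:6][CH:9]=[N:8]2)cc1`. C1 carries one hydrogen and an aryl ring with a chlorine para to the point of attachment. C6 is a methylene carbon with two hydrogens. C9 carries one hydrogen, and N8 carries no hydrogen and no group outside the ring. The reactant holds a four-membered ring of three carbons and one nitrogen. Going round it, C1 is bonded to C6, C6 to C9, C9 to N8, and N8 to C1. The ring has one double bond, the one joining C9 and N8, and C1 is a saturated carbon and the stereocentre of the molecule.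

Now read the other side. The product, `[CH2:6]=[CH:9]/[N:8]=[CH:1]\c1ccc(Cl)cc1`, keeps the aryl ring and has no other ring. Along its chain, the aryl ring stands on C1, C1 is double-bonded to N8, N8 is single-bonded to C9, and C9 is double-bonded to C6, now a terminal methylene carbon. Each carbon keeps its hydrogens, so no hydrogen moves. The chlorine and the aryl ring also stay as they are, and C1 is now a doubly bonded carbon directly attached to the aryl ring.

Setting the two drawings side by side gives the answer to the first half of the question. C6-C1 breaks, and that opens the ring. C6-C9 rises to a double bond. N8-C1 rises to a double bond. C9-N8 drops to a single bond. As drawn, this is a ring opening with one bond broken, none formed between atoms that were apart, and three bonds that keep their atoms and change order.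

The second half of the question concerns the height of the barrier to this opening.

No structure was relaxed in a solvent: each number there rests on single points at the gas-phase geometries and is set against the gas phase; energies are electronic, at B3LYP-D3(BJ)/def2-SVP, the barrier counted from the minimum at the reactant end of the path; 0.5 kcal/mol or less counts as about the same.

The calculation gives a barrier of 34.5 kcal/mol in the gas phase for this ring opening.

With the conductor-like model, acetonitrile raises the barrier by 0.1 kcal/mol; toluene leaves it unchanged to the tenth of a kcal/mol: both count as about the same as in the gas phase.

With SMD, acetonitrile raises the barrier by 1.1 kcal/mol; toluene raises it by 1.1 kcal/mol.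

Between the conductor-like model and SMD the barrier differs most for toluene: by 1.1 kcal/mol, SMD's being the higher.

Charges are IAO charges.

The labelled atoms are the ring atoms C1, C6, C9 and N8 of the reactant as drawn: at them C6-C1 breaks, C6-C9 rises to a double bond, N8-C1 rises to a double bond, and C9-N8 drops to a single bond.

Signs aside, the labelled atoms bear about as much charge at the transition state as at the reactant end of the path.

In every 100 steps computed alike whose labelled atoms bear about as much charge, signs aside, at the transition state, acetonitrile in the conductor-like model lowers the barrier in 51, raises it in 16 and leaves it about the same in 33: this step belongs to the 33 with about the same barrier; in SMD acetonitrile raises this step's barrier.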